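I start from the drawing: `C[CH:3](C)[CH:9](O)[OH:5].C[C:8]#[CH:6]>>O[CH:9]=[O:5].C[C:8](=[CH2:6])[CH:3](C)C`.

The forecaster thought of a cyclic group transfer across the triple bond. Partner A is `C[CH:3](C)[CH:9](O)[OH:5]`, which bears H5, C3, O5 and C9, and partner B is `[CH:6]#[C:8]C`, which bears C6 and C8.

I read the structures step by step. C9 carries two oxygens and C3. O5 is one of those oxygens, and it bears H5. C3 carries two methyl groups. In partner B, C6 is the end carbon of the alkyne and C8 bears a methyl group. On the right, C3 sits on C8 and the former H5 sits on C6. So C3-C9 breaks and H5-O5 breaks. C3-C8 forms and C6-H5 forms. That makes two bonds broken and two made. C9-O5 rises to a double bond. C8-C6 goes from triple to double as drawn. The reacting atoms make a ring of six: C3, C9, O5, H5, C6, C8.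

Now the forecaster's reasoning. The forecaster expected a clearly exothermic step, with a strong carbonyl forming. The forecaster reasoned that a carbon-carbon sigma bond must break and another must form at a secondary carbon. It thought the migrating sigma bond a poor donor next to the hydrogen of an ordinary ene reaction. It reasoned that the linear alkyne would have to bend considerably. The forecaster judged the barrier from those costs.

The forecaster expected C3 to stay far from C8 at the saddle point. It reasoned that carbon-carbon bonding in this transfer would be loose. It also reasoned that the isopropyl group and the methyl on C8 would push the two apart. The forecaster expected the hydrogen transfer to be the more advanced of the two, with H5 shared between O5 and C6. It reasoned that both new bonds would be partly formed. The forecaster concluded that the transition state would be central.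

I turn to the calculation. I start with the hydrogen. As a yardstick I take a C6-H5 distance of 1.09 Å at the product end of the path. The optimised structure has a C6-H5 distance of 1.24 Å at the transition state. The forecast of 1.45 Å for C6-H5 came out 0.21 Å too long. On the oxygen side I note an H5-O5 distance of 0.97 Å at the reactant end of the path and an H5-O5 distance of 1.37 Å at the transition state.

The next bond to ask about is C3-C8. Its yardstick is a C3-C8 distance of 1.52 Å at the product end of the path. The saddle point shows a C3-C8 distance of 2.41 Å at the transition state. The forecast of 2.25 Å for C3-C8 came out 0.16 Å too short. The carbon-carbon bond that breaks shows a C3-C9 distance of 1.53 Å at the reactant end of the path and a C3-C9 distance of 2.03 Å at the transition state.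

Lengths alone do not place the saddle point for me. I need a common measure. For how far each bond has come, by bond order is meant the Wiberg bond order in the IAO basis, by charge the IAO charge, at B3LYP-D3(BJ)/def2-SVP. The two remaining bonds of the ring show a bond order of 1.36 for C9-O5 at the transition state and a bond order of 2.22 for C8-C6. Now the four bonds that form or break. C6-H5 has made 60% of its change in bond order, and H5-O5 has made 64% of its change in bond order. C3-C8 has made 29% of its change in bond order, and C3-C9 has made 46% of its change in bond order. At the transition state, C3-C8 is less advanced than C6-H5. On average the four forming and breaking bonds stand at 50% of their change in bond order at the transition state. The blind forecast that the transition state would be central holds: the saddle point is central.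

Where does the charge go? I check the moving hydrogen: the calculation has a charge of 0.33 e on H5 at the reactant end of the path and a charge of 0.24 e on H5 at the transition state. The alkyne carbon C8 has a charge of -0.01 e on C8 at the reactant end of the path and a charge of 0.10 e on C8 at the transition state. Between the partners, partner A has taken up 0.04 e of charge at the transition state, and partner B has given up 0.04 e of charge at the transition state.

Now the energies. Unless something else is named, an energy here is an electronic energy at ωB97M-V/def2-TZVP on geometries from B3LYP-D3(BJ)/def2-SVP in the gas phase, and a barrier is counted from the separated molecules. I settle the two ends of the step. Here the calculation has a reaction energy in electronic energy between the separate, relaxed molecules of the two sides at ωB97M-V/def2-TZVP//B3LYP-D3(BJ)/def2-SVP in the gas phase that comes to -35.1 kcal/mol.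

Then the cost of reaching the saddle point. Partner A comes to 92.4 kcal/mol of electronic energy to distort partner A into its transition-state shape at B3LYP-D3(BJ)/def2-SVP in the gas phase.

Partner B comes to 22.4 kcal/mol of electronic energy to distort partner B into its transition-state shape at B3LYP-D3(BJ)/def2-SVP in the gas phase.

Against these two costs stands an electronic interaction energy of -47.6 kcal/mol between the two distorted partners at the transition state at B3LYP-D3(BJ)/def2-SVP in the gas phase.

Now the climb itself. First comes a barrier in electronic energy above the separated molecules at B3LYP-D3(BJ)/def2-SVP in the gas phase that comes to 67.3 kcal/mol.

The figure I commit to is a barrier in electronic energy above the separated molecules at ωB97M-V/def2-TZVP//B3LYP-D3(BJ)/def2-SVP in the gas phase that comes to 79.4 kcal/mol.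

The blind forecast of 47.0 kcal/mol for the barrier in electronic energy above the separated molecules at ωB97M-V/def2-TZVP//B3LYP-D3(BJ)/def2-SVP in the gas phase came out 32.4 kcal/mol too low.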